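Notes to self, reading the drawing before anything else. In `COC(=O)[CH:2]=[N+:1]=[N-:8]` the carbon C2 carries one hydrogen and a methyl ester group, and it is joined to N1, the middle nitrogen of the diazo unit. N8 is the terminal nitrogen and has no other neighbour. N1 bears the formal plus charge and N8 the formal minus charge. In `CCOC(=O)[C:3]#[CH:9]` the triple bond runs between C3 and C9. C3 carries an ethyl ester group and C9 carries one hydrogen, which puts C9 next to the ester-bearing carbon. The whole step as drawn: `COC(=O)[CH:2]=[N+:1]=[N-:8].CCOC(=O)[C:3]#[CH:9]>>CCOC(=O)[C:3]1=[CH:9][N:8]=[N:1][C@@H:2]1C(=O)OC`.

The step drawn here, read from left to right, is a 1,3-dipolar cycloaddition of a diazo compound to an alkyne.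

The right-hand side holds a ring of five atoms, and both ester groups sit on that ring. Reading round it: C2, C3, C9, N8, N1. C2-C3 forms and N8-C9 forms, so two new bonds close the ring. C2-N1 drops to a single bond. C3-C9 is drawn triple on the left and double on the right. Both formal charges are gone on the right, and C2 now has four different neighbours: its hydrogen, the ester carbon, N1 and C3.

Now for numbers. For everything below, here the level is B3LYP-D3(BJ)/def2-SVP in the gas phase, energies are told in electronic energy and a barrier is measured from the complex of the two partners, save where something else is named. As for the bonds, the bond orders are of Wiberg's kind, in the IAO basis and the charges are IAO charges.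

The atoms to watch are C2, C3, N8 and C9: at 23% of the stretch of the path in which the bonds change, the electronic energy at B3LYP-D3(BJ)/def2-SVP in the gas phase is 17.4 kcal/mol above the complex of the two partners, with C2-C3 at 2.41 Å (bond order 0.16), N8-C9 at 2.26 Å (0.20).

Where does the transition state lie? The transition state comes at 36% of the stretch of the path in which the bonds change.

How high does the path go? The climb comes out as a 19.5 kcal/mol barrier above the complex of the two partners, in electronic energy at B3LYP-D3(BJ)/def2-SVP in the gas phase. Beside it stands a 21.2 kcal/mol barrier above the complex of the two partners, in electronic energy at ωB97M-V/def2-TZVP//B3LYP-D3(BJ)/def2-SVP in the gas phase.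

How far have the two forming bonds come at that saddle point, and does that make it early or late? At the transition state the two forming bonds stand, on average, at 29% of their change in bond order; under 40% counts as early and over 60% as late, so it is early; the per cent of the stretch measures something else, the place on the way.

The path has a single stage.

Back to C2-C3 and N8-C9: at 96% of the stretch of the path in which the bonds change, the electronic energy at B3LYP-D3(BJ)/def2-SVP in the gas phase is 29.4 kcal/mol below the complex of the two partners, with C2-C3 at 1.57 Å (bond order 0.94), N8-C9 at 1.52 Å (1.03).

The path goes on beyond the point at 96% of that stretch: the energy there is still 12.0 kcal/mol above the minimum at the product end of the path. The calculation gives a reaction energy that comes to -41.4 kcal/mol between the minima at the two ends of the path, in electronic energy at B3LYP-D3(BJ)/def2-SVP in the gas phase.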